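`O=C1CC[N+:2](=[CH2:6])[N-:9]1.C1CC([CH:1]=[CH2:8])C1>>O=C1CC[N:2]2[CH2:6][C@@H:1](C3CCC3)[CH2:8][N:9]12`

`O=C1CC[N+:2](=[CH2:6])[N-:9]1.CN(C)C(=O)[CH:1]=[CH2:8]>>CN(C)C(=O)[C@@H:1]1[CH2:6][N:2]2CCC(=O)[N:9]2[CH2:8]1`

Read from left to right, both reactions drawn here are of one class: each is a 1,3-dipolar cycloaddition of an azomethine imine to an alkene.

What stays the same in both: the azomethine imine. It is a five-membered ring of a carbonyl carbon, two methylene carbons and two bonded nitrogens. N2 carries the formal plus charge and a double bond out of the ring to the methylene carbon C6; N9 carries the formal minus charge and is bonded to the carbonyl carbon. The alkene in each reaction has a terminal methylene carbon C8 double-bonded to C1, and C1 holds one hydrogen and one group. Two bonds form, the same ones in both reactions: C6-C1 and N9-C8. C6-N2 drops to a single bond, and C1-C8 drops to a single bond. The formal charges on N2 and N9 are gone in the products.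

The one change is the group on C1, and C1 is itself a reacting atom, the carbon end of the new C6-C1 bond. In the cyclobutyl member that group is a saturated carbon ring joined through one ring carbon. In the dimethylcarbamoyl member it is a carbonyl carbon joined directly to C1, with the amide nitrogen holding two methyl groups. Each product is a bicycle: two five-membered rings share a nitrogen-nitrogen bond, and the varied group stands on one ring carbon.

Every barrier below is an electronic energy in the gas phase; at 1.0 kcal/mol or less a gap counts as too close to call; either member's barrier starts from the separated molecules; both levels use one set of geometries, optimised at B3LYP-D3(BJ)/def2-SVP.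

At M06-2X/def2-TZVP the barrier is 11.7 kcal/mol for the cyclobutyl member and 3.8 kcal/mol for the dimethylcarbamoyl member, a gap of 7.9 kcal/mol with the dimethylcarbamoyl member as the lower.

The barriers at ωB97M-V/def2-TZVP are 10.7 kcal/mol for the cyclobutyl member and 2.8 kcal/mol for the dimethylcarbamoyl member; the gap is 7.9 kcal/mol, and the lower barrier is the dimethylcarbamoyl member's.

The change from M06-2X/def2-TZVP to ωB97M-V/def2-TZVP moves the cyclobutyl member's barrier by -1.0 kcal/mol and the dimethylcarbamoyl member's by -1.0 kcal/mol: taken as the dimethylcarbamoyl member's barrier less the cyclobutyl member's, the gap is -7.9 kcal/mol before the change and after, the same to the tenth.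

Across 242 counted pairs of 267 reactions in this class, a single barrier moves by a median of 0.7 kcal/mol, the gap of a pair by a median of 0.2 kcal/mol, signs left aside; eight of ten gaps stay within 0.4 kcal/mol; of the 189 pairs with a called gap at M06-2X/def2-TZVP the order is the same at ωB97M-V/def2-TZVP for 182, the other way round for none and too close to call for 7; the class's count takes in this pair too.

When a further pair of the class is taken up, the estimate of the gap at ωB97M-V/def2-TZVP is the gap at M06-2X/def2-TZVP, to within 0.4 kcal/mol in eight cases of ten; a barrier by itself moves by 0.7 kcal/mol in the median, at least twice as far as a gap (0.2 kcal/mol); what is counted is what the change of level does to a pair's gap, not the error of either level.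

This pair's gap moves by 0.0 kcal/mol, within the allowance of 0.4 kcal/mol; the order of the two holds, with the dimethylcarbamoyl member the lower at M06-2X/def2-TZVP as at ωB97M-V/def2-TZVP.

How often such an estimate holds was counted on some computed cases of the class; for further cases it may hold less often.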